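`C[C:1](C)=[CH2:3].N[CH:7](N)[CH3:2]`

Two methyl groups sit on C1 of one molecule and two amino groups on C7 of the other. Next to C1 stands C3, a methylene end, and next to C7 stands C2, a methyl carbon. This step is drawn as `C[C:1](C)=[CH2:3].N[CH:7](N)[CH3:2]>>N[C:7](N)=[CH2:2].C[CH:1](C)[CH3:3]`. The steps of its class are taken from two public data sets and computed anew: those in which the same pattern of bonds between the same elements forms, breaks and changes in order.

What are the two molecules? `[CH2:3]=[C:1](C)C` is isobutene: C1 and C3 share the double bond, C1 bears no hydrogen and C3 bears two. `[CH3:2][CH:7](N)N` is an ethane with both amino groups on one carbon: C7 carries the two nitrogens, H7 and C2, and C2 carries H2 and two other hydrogens. Every atom is neutral as drawn, and neither molecule contains a ring.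

Which bonds to hydrogen change? H7-C7 breaks and C1-H7 forms, which carries H7 from C7 to C1. H2-C2 breaks and C3-H2 forms, which carries H2 from C2 to C3. Two bonds break and two form, and both hydrogens pass from the diamino molecule to the alkene.

What becomes of the carbon-carbon bonds? In the same step, C7-C2 rises to a double bond and C1-C3 drops to a single bond. The amino groups stay on C7 and the methyl groups stay on C1.

What shape do the reacting atoms take? At the saddle point they form a ring of six atoms, running through C1, C3, H2, C2, C7 and H7 and closing at C1.

What is new in the products? `[CH2:2]=[C:7](N)N` is an ethene with both amino groups on C7 and a methylene end at C2. `C[CH:1](C)[CH3:3]` is isobutane, in which C1 now bears the former H7 and C3 has become a methyl group through the former H2.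

The geometries come from B3LYP-D3(BJ)/def2-SVP; the barriers, electronic energies in the gas phase, count from the separated molecules. Between M06-2X/def2-TZVP and ωB97M-V/def2-TZVP this step's barrier moves by +0.4 kcal/mol: from 54.0 kcal/mol to 54.4 kcal/mol. Eight of ten of the 71 steps of its class computed alike show a move between -0.2 kcal/mol and +1.1 kcal/mol, with a median of +0.4 kcal/mol: this step lies inside that span. A small median move, +0.4 kcal/mol: what counts on a next step of this class computed alike is the allowance, 0.7 kcal/mol around the barrier at M06-2X/def2-TZVP with the median added: it held in eight of ten or more of these steps. For this step the sum is 54.4 kcal/mol and the barrier at ωB97M-V/def2-TZVP 54.4 kcal/mol: 0.0 kcal/mol apart, within the allowance; taken as it is, the barrier at M06-2X/def2-TZVP misses that at ωB97M-V/def2-TZVP by 0.4 kcal/mol; this step is itself among the 71 steps counted.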